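In `CC[C-:9]([CH:7]=[CH2:2])[N+:5]#[C:3]C>>CC[C:9]1=[CH:7][CH2:2][C:3](C)=[N:5]1`, a methyl group sits on C3, the carbon triply bonded to N5, and C2 is the methylene end of a vinyl group whose other carbon, C7, bears one hydrogen. The step drawn here, read from left to right, is a 1,5-electrocyclisation of a C-vinyl nitrile ylide. The reactant `[CH2:2]=[CH:7][C-:9](CC)[N+:5]#[C:3]C` is an open chain with a formal negative charge on C9 and a formal positive charge on N5; C9 bears an ethyl group and is bonded to both C7 and N5. The product `CC[C:9]1=[CH:7][CH2:2][C:3](C)=[N:5]1` is a five-membered ring of C9, C7, C2, C3 and N5, carrying no formal charge. The new bond is C3-C2, and no drawn bond breaks. C7-C2 drops to a single bond, and C9-C7 rises to a double bond. The triple bond at C3 appears in the product as a double bond to N5, while C2 keeps two hydrogens as a ring methylene.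
Electronic energies in the gas phase are used throughout; by reaction energy is meant the difference between the reactant and the product, each at its lowest located minimum; only the level of the energy changes: the geometries are those of B3LYP-D3(BJ)/def2-SVP. This step's reaction energy reads -47.7 kcal/mol at M06-2X/def2-TZVP and -51.8 kcal/mol at ωB97M-V/def2-TZVP: the reaction energy shifts by -4.1 kcal/mol. Within the class, over 99 counted steps, the same change of level shifts the reaction energy by -3.9 kcal/mol in the median, by -4.2 kcal/mol to -3.2 kcal/mol in eight of ten; among those counted, this step lies inside that span. As to a further step of the class, take 3.9 kcal/mol off the value at M06-2X/def2-TZVP, and the result estimates its reaction energy at ωB97M-V/def2-TZVP, with a margin of 0.7 kcal/mol, as far as that span reaches from the median; what the margin covers is the shift's spread among the counted steps, not the error of either level. Worked on this step, -47.7 kcal/mol less 3.9 kcal/mol makes -51.6 kcal/mol, where ωB97M-V/def2-TZVP gives -51.8 kcal/mol, 0.2 kcal/mol away, inside the margin.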